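I start with the two partners as drawn: `COC(OC)/[CH:3]=[S+:5]/[O-:8].C[C:7]#[C:2]Br>>COC(OC)[C@@H:3]1[S:5][O:8][C:7](C)=[C:2]1Br`. On the left, C3 carries one hydrogen and a carbon with two methoxy groups. C3 is doubly bonded to S5, and S5 carries O8. S5 has the formal plus charge and O8 the formal minus charge. On the other partner, C7 carries a methyl group and C2 carries a bromine atom. C7 and C2 share a triple bond.

Now the right side. The product has a five-membered ring. Its atoms, in order, are C3, S5, O8, C7 and C2. C3 keeps its hydrogen and its carbon with the two methoxy groups. C2, the carbon with the bromine, is now joined to C3. C7, the carbon with the methyl group, is now joined to O8. The formal charges are gone.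

I can list the drawn changes and commit to them. Two bonds form: C3-C2 and O8-C7. C3-S5 drops to a single bond. C2-C7 drops to a double bond. S5-O8 is drawn single on both sides.

The step drawn here, read from left to right, is a 1,3-dipolar cycloaddition of a sulfine (a thiocarbonyl oxide) to an alkyne.

Before I take any number, I fix the terms. Barriers are counted from the complex of the two partners; unless something else is named they are given in electronic energy, in the gas phase, at B3LYP-D3(BJ)/def2-SVP. Charges are IAO charges and bond orders are Wiberg bond orders in the IAO basis.

The atoms to watch are C3 and C2, then O8 and C7. 24% into the stretch of the path in which the bonds change, the electronic energy at B3LYP-D3(BJ)/def2-SVP in the gas phase stands at 16.1 kcal/mol above the complex of the two partners; C3-C2 is 2.40 Å long (bond order 0.19), O8-C7 is 2.36 Å long (0.15).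

Where does the transition state lie? The transition state lies at 35% of the stretch of the path in which the bonds change. Judged by how far the bond changes have come, the transition state is early.

How high does it stand? The calculation gives a barrier of 17.4 kcal/mol in electronic energy above the complex of the two partners at B3LYP-D3(BJ)/def2-SVP in the gas phase. Beside it stands a barrier of 24.7 kcal/mol in electronic energy above the complex of the two partners at ωB97M-V/def2-TZVP//B3LYP-D3(BJ)/def2-SVP in the gas phase.

Where do C3-C2 and O8-C7 stand past the transition state? 75% into the stretch of the path in which the bonds change, the electronic energy at B3LYP-D3(BJ)/def2-SVP in the gas phase stands at 13.0 kcal/mol below the complex of the two partners; C3-C2 is 1.74 Å long (bond order 0.88), O8-C7 is 1.79 Å long (0.74). At 75% of that stretch the path is not yet at its end: the energy there lies 51.7 kcal/mol above the minimum at the product end of the path. The calculation arrives at a reaction energy of -64.7 kcal/mol in electronic energy between the minima at the two ends of the path at B3LYP-D3(BJ)/def2-SVP in the gas phase.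

Where does each new bond reach the midpoint of its change? C3-C2 reaches half of its change at 46% of the stretch of the path in which the bonds change, and O8-C7 reaches half of its change at 58% of that stretch.

How many stages does the path have? The path has a single stage. Oxidised sulfur needs a larger basis than def2-SVP. On the same geometries the more reliable ωB97M-V/def2-TZVP gives this step a reaction energy of -56.0 kcal/mol.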